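One bond has to be made and one broken in `c1cc([C:3]2=[CH:7][CH:6]=[CH:4][C@@H:5]2[SiH3:9])co1>>c1cc([C@:3]2([SiH3:9])[CH:5]=[CH:4][CH:6]=[CH:7]2)co1`: Si9-C3 forms and Si9-C5 breaks. The step drawn here, read from left to right, is a [1,5]-sigmatropic shift of a silyl group around a cyclopentadiene ring.

The reactant, `[SiH3:9][C@H:5]1[CH:4]=[CH:6][CH:7]=[C:3]1c1ccoc1`, has a cyclopentadiene ring of five carbons, read round as C3, C7, C6, C4 and C5, with a furan ring on C3 and a silyl group on C5. Its two ring double bonds are C3-C7 and C6-C4, and the single bond C7-C6 joins them. C5 is the one saturated ring carbon. It carries one hydrogen, the silyl group and its two ring neighbours, C4 and C3, and these are four different substituents. C3 is a doubly bonded ring carbon with no hydrogen. Its substituent is the furan ring, attached through a carbon that is not adjacent to the furan oxygen. C7, C6 and C4 each carry one hydrogen. The two carbons that exchange the silicon, C5 and C3, are neighbours in the ring. The furan ring has no bond on the list of changes, and the silicon keeps its three hydrogens. Around the ring, C5-C4 rises to a double bond and C7-C6 rises to a double bond. C3-C7 drops to a single bond, and C6-C4 drops to a single bond. The product, `[SiH3:9][C:3]1(c2ccoc2)[CH:5]=[CH:4][CH:6]=[CH:7]1`, has C3 as its saturated ring carbon, bearing the silyl group and the furan ring, and C5 as a doubly bonded carbon with its one hydrogen.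

Electronic energies in the gas phase, barriers from the reactant at its lowest located minimum; both levels on geometries from B3LYP-D3(BJ)/def2-SVP. The barrier of this step: 18.1 kcal/mol at B3LYP-D3(BJ)/def2-SVP; 17.8 kcal/mol at B3LYP-D3(BJ)/def2-TZVP; the move, -0.3 kcal/mol. For that change the class's median is -0.1 kcal/mol over 212 steps computed alike; eight of ten lie between -0.5 kcal/mol and +0.3 kcal/mol; this step lies inside that span. A small median move, -0.1 kcal/mol: on a next step of this class computed alike allow for 0.4 kcal/mol around the barrier at B3LYP-D3(BJ)/def2-SVP with the median added: so near the sum came to the barrier at B3LYP-D3(BJ)/def2-TZVP in eight of ten or more of these steps. Held against this step: the sum, 18.0 kcal/mol, lies 0.2 kcal/mol from the barrier at B3LYP-D3(BJ)/def2-TZVP, 17.8 kcal/mol: inside the allowance.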